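`CC(=O)c1cc[c:6]([O:2]/[C:3](C)=[N:9]/C)cc1>>CC(=O)c1cc[c:6]([N:9](C)[C:3](C)=[O:2])cc1`

`C/[N:9]=[C:3](\C)[O:2][c:6]1ccccc1>>C[N:9]([C:3](C)=[O:2])[c:6]1ccccc1`

The two reactions shown share their class: either one, taken from left to right as drawn, is a Chapman rearrangement.

The single change between the two structures lies on the ring carbon para to C6: the acetyl member carries an acetyl group there, the hydrogen member a hydrogen atom. On the left-hand side of each reaction stands an aryl imidate, in which the ring carbon C6 is bonded to O2, O2 to C3, and C3 is double-bonded to N9, the nitrogen that bears a methyl group. On the right-hand side stands a tertiary amide, in which C6 is bonded to N9, N9 to C3, and C3 is double-bonded to O2. C6-N9 forms and C6-O2 breaks. O2-C3 rises to a double bond and C3-N9 drops to a single bond. The changed group keeps its ring position on both sides: para to the carbon holding O2 on the left, para to that same carbon, now holding N9, on the right. It stands neither on an atom whose bonds change nor next to one. Each way round the ring, two ring carbons separate its carbon from C6.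

Lower means more negative or less positive, and a lower member is named only where the two differ by more than 1.0 kcal/mol; in the solvent model no structure is relaxed again: reactants and products stand as optimised in the gas phase; for both members the reaction energy is taken between the reactant and the product, each at its lowest located minimum, right-hand side less left-hand side; the level B3LYP-D3(BJ)/def2-SVP and electronic energy are common to the four reaction energies.

For the reaction energy in the gas phase the calculation returns -20.2 kcal/mol for the acetyl member and -21.3 kcal/mol for the hydrogen member: the hydrogen member is lower in reaction energy by 1.1 kcal/mol.

In a conductor-like polarizable continuum model of acetonitrile the acetyl member shows a reaction energy of -21.9 kcal/mol, the hydrogen member one of -22.7 kcal/mol; the two differ by 0.8 kcal/mol: too close to call.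

The hydrogen member's reaction energy less the acetyl member's equals the energy of an exchange on paper, in which the hydrogen member's reaction runs forwards and the acetyl member's backwards.

The step from the gas phase to the conductor-like model of acetonitrile changes the reaction energy of the acetyl member by -1.7 kcal/mol and that of the hydrogen member by -1.4 kcal/mol; the difference between the two changes by 0.3 kcal/mol, from -1.1 kcal/mol to -0.8 kcal/mol.

For 178 counted pairs from 132 reactions of the class, this change of medium shifts a reaction energy by 1.3 kcal/mol and the difference within a pair by 0.3 kcal/mol, median sizes; in eight pairs out of ten the difference changes by at most 0.9 kcal/mol; for the 67 pairs that can be ranked in the gas phase, the ranking in the conductor-like model of acetonitrile is the same in 47, reversed in 1 and too close to call in 19; the pairs counted for the class include this pair.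

Looking ahead to the next pair of this class, no correction is applied: the difference in the gas phase is taken over in the conductor-like model of acetonitrile, and eight times out of ten that misses by 0.9 kcal/mol or less; of the 67 ranked pairs the ranking survives in 47; one reaction energy alone shifts by 1.3 kcal/mol in the median, at least double the 0.3 kcal/mol of a difference; what is measured is the change of medium, not the error of the continuum model.

Carried over unchanged, this pair's difference would be off by 0.3 kcal/mol, within the 0.9 kcal/mol allowed; the hydrogen member lies lower in the gas phase, while in the conductor-like model of acetonitrile no lower member can be named.

How often such an estimate holds was counted on some computed cases of the class; for further cases it may hold less often.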